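A: Two structures and an arrow: `n1(c(=O)c(c(c2c1[n:1]cc(c2)O)O)CCCC)-c1ccccc1.[CH3:6][Cl:5]>>c1c(-n2c(=O)c(CCCC)c(O)c3cc(O)c[n+:1]([CH3:6])c23)cccc1.[Cl-:5]`. The forecaster thought of two neutral partners giving an ion pair.

B: What class of step is this, as drawn?

A: The drawing shows a halide displacement at carbon by the ring nitrogen of a pyridine-type ring.

B: What did the forecaster make of the transition state?

A: It reasoned that the transition state should be late. It expected much of the charge separation to be developed there.

B: Did the substrate itself enter that reasoning?

A: The forecaster reasoned that the phenyl group on the lactam nitrogen would hinder one side of the attack at a moderate cost. It expected the lactam nitrogen to make N1 reasonably basic. It thought the large bicyclic system could help with the positive charge. It expected the carbonyl group to pull electron density the other way.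

B: And how did it reach a barrier?

A: It expected a barrier slightly above that of a simple pyridine with chloromethane. It expected a small free energy penalty and a little hindrance on top.

B: What about the two bonds that change?

A: The forecaster pictured C6-Cl5 well stretched beyond its normal length, in keeping with a late transition state. It expected N1-C6 to be substantial but longer than a finished bond. It thought the phenyl group might keep that bond from getting any shorter.

B: Now the calculation. What stands behind its numbers?

A: Behind coordinates and energies stands OrbMol v2, which is a neural network potential. Throughout, counting starts at the two partners' complex, in gas-phase free energy (298 K, 1 atm, Grimme's treatment of low modes), save where noted.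

B: How high is the step?

A: The calculation gives a barrier that comes to 44.6 kcal/mol. The blind guess of 33.0 kcal/mol for the barrier lies 11.6 kcal/mol under the calculated value. The barrier belongs to one starting conformer.

B: What does the saddle point look like around C6?

A: The optimised structure shows an angle N1-C6-Cl5 of 177° at the saddle. On the bonding, GFN2-xTB yielded charges and Wiberg bond orders. The two changing bonds show a bond order of 0.51 for N1-C6 at the transition state and a bond order of 0.39 for C6-Cl5.

B: Now the lengths, bond by bond. What about C6-Cl5?

A: The reactant has a C6-Cl5 separation of 1.79 Å at the reactant end of the path. The saddle point has C6-Cl5 of length 2.44 Å in the transition structure. The guess of 2.42 Å for C6-Cl5 is 0.02 Å shorter than the calculated value.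

B: And N1-C6?

A: In the product we find N1-C6 at 1.48 Å at the path's end. At the saddle point the computation gives N1-C6 of length 1.85 Å in the transition state. The forecast of 1.95 Å for N1-C6 is 0.10 Å longer than the calculated value. The potential imitates ωB97M-V in def2-TZVPD.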